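From the drawing `C[CH2:6][O:9][NH:5]CN>>C[CH2:6][N@H+:5](CN)[O-:9]`: C6 is the methylene carbon of an ethyl group and is bonded to O9, O9 is bonded to N5, and N5 carries a hydrogen and an aminomethyl group. In this step a carbon-nitrogen bond forms and a carbon-oxygen bond breaks; the steps of its class, steps that start from one molecule, taken from two public data sets and computed anew, all share this pattern of bonds between the same elements. The class takes in which changing bonds share an atom and leaves out all else in a structure; in size the members go up to 10 non-hydrogen atoms. The reactant `C[CH2:6][O:9][NH:5]CN` is an open chain of six heavy atoms, with no ring and no formal charge. O9 has two neighbours, C6 and N5, and carries no hydrogen. N5 has three neighbours: O9, its hydrogen and the methylene carbon of the aminomethyl group. C6 is the atom shared by the two changing bonds: C6-O9 breaks and C6-N5 forms. N5 is the direct neighbour of O9, so the old and new partners of C6 are bonded to each other in the reactant. The ethyl group is on O9 in the reactant and on N5 in the product `C[CH2:6][N@@H+:5]([O-:9])CN`. In that product, N5 has four neighbours, is drawn with a defined configuration and bears a formal positive charge. O9 has N5 as its sole neighbour and bears a formal negative charge. Measured from the minimum at the reactant end of the path, the two barriers share one level, B3LYP-D3(BJ)/def2-SVP, which also gave geometries and harmonic frequencies; the gas counts as ideal, 1 atm, 298.15 K; in this class one molecule passes through the saddle point. A Gibbs free energy of activation adds to the electronic barrier the changes in zero-point energy, thermal enthalpy and, times minus the temperature, entropy. In free energy the barrier of this step reads 74.1 kcal/mol, in electronic energy 75.8 kcal/mol: they differ by the correction, -1.7 kcal/mol. Counted over 111 of the class's steps, the correction has a median of -1.6 kcal/mol; the middle four fifths reach from -2.4 kcal/mol to -0.5 kcal/mol; the step told here lies inside that range. On a further step of the class take 1.6 kcal/mol off the electronic barrier and keep a margin of 1.1 kcal/mol: that held in at least four of five counted steps. Checked on this step itself: 74.2 kcal/mol from the rule, 74.1 kcal/mol from the calculation, a distance of 0.1 kcal/mol, inside the margin.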